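Take this step, `C[C:7](C#N)=[N+:2]=[N-:6].CCC[C:4]#[N:9]>>CCC[C:4]1=[N:9][N:6]=[N:2][C@@:7]1(C)C#N`, and look for the bonds that have to be made: C7-C4 and N6-N9. Can you see what has to give way for them? In the drawing, no bond breaks outright. C7-N2 drops to a single bond. C4-N9, the triple bond of the cyano group in `CCC[C:4]#[N:9]`, ends as a double bond. The cyano group and the methyl group on C7 stay as drawn, and the propyl chain stays on C4. Now read the product `CCC[C:4]1=[N:9][N:6]=[N:2][C@@:7]1(C)C#N` around its ring: C4, N9, N6, N2, C7, and back to C4. That makes a ring of five atoms. The formal charges on N2 and N6 in `CC(C#N)=[N+]=[N-]` are gone in the product.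

As drawn, from left to right, this step is a 1,3-dipolar cycloaddition of a diazo compound to a cyano group.

So how high is the climb to the saddle point, and what do you mean when you quote one number for it? Does that number stay put when you change the level of theory on a fixed geometry? And what does a surrounding medium do to it?

You need a convention before you can answer. Energies are given in electronic energy at ωB97M-V/def2-TZVP//B3LYP-D3(BJ)/def2-SVP in the gas phase and a barrier is counted from the separated molecules, unless something else is named. For this saddle point, the calculation gives a 23.9 kcal/mol barrier at ωB97M-V/def2-TZVP//B3LYP-D3(BJ)/def2-SVP in the gas phase, in electronic energy, above the separated molecules.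

Is that the barrier? It is one barrier, and the same saddle point carries other numbers. Keep the geometries and swap the level. Across the levels, the barrier in electronic energy above the separated molecules in the gas phase, always with the saddle point and the minima on both sides as optimised at B3LYP-D3(BJ)/def2-SVP, comes to 21.0 kcal/mol at B3LYP-D3(BJ)/def2-SVP, 26.1 kcal/mol at B3LYP/6-31G(d), 19.0 kcal/mol at B3LYP-D3(BJ)/6-31G(d) and 23.9 kcal/mol at ωB97M-V/def2-TZVP.

Now hold two of these against the level that supplied the geometries. Start with one comparison: in electronic energy in the gas phase, the change from B3LYP-D3(BJ)/def2-SVP to B3LYP/6-31G(d)//B3LYP-D3(BJ)/def2-SVP raises the barrier, counted from the separated molecules, by 5.1 kcal/mol. Beside it, in electronic energy in the gas phase, the change from B3LYP-D3(BJ)/def2-SVP to B3LYP-D3(BJ)/6-31G(d)//B3LYP-D3(BJ)/def2-SVP lowers the barrier, counted from the separated molecules, by 2.0 kcal/mol.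

Last, what happens when a continuum surrounds the molecules? Two models of one solvent come next: the barrier, counted from the separated molecules, rises by 2.7 kcal/mol on the way from the gas phase into a conductor-like polarizable continuum model of acetonitrile, at B3LYP-D3(BJ)/def2-SVP, in electronic energy, and the barrier, counted from the separated molecules, rises by 2.2 kcal/mol on the way from the gas phase into the SMD (solvation model based on density) continuum model of acetonitrile, at B3LYP-D3(BJ)/def2-SVP, in electronic energy. A second solvent goes through the same two models: the barrier, counted from the separated molecules, rises by 1.5 kcal/mol on the way from the gas phase into a conductor-like polarizable continuum model of toluene, at B3LYP-D3(BJ)/def2-SVP, in electronic energy, and the barrier, counted from the separated molecules, rises by 1.8 kcal/mol on the way from the gas phase into the SMD (solvation model based on density) continuum model of toluene, at B3LYP-D3(BJ)/def2-SVP, in electronic energy.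

And where does the step lead? The step has a 5.4 kcal/mol reaction energy at B3LYP-D3(BJ)/def2-SVP in the gas phase, in electronic energy, between the minima at the two ends of the path. The step shows a -1.6 kcal/mol reaction energy at ωB97M-V/def2-TZVP//B3LYP-D3(BJ)/def2-SVP in the gas phase, in electronic energy, between the minima at the two ends of the path.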